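Start with what hangs on the reacting atoms in `CC(C)C/[CH:9]=[CH:4]/[CH2:2][Se@@:1](C)=[O:3]>>CC(C)C[C@@H:9]([CH:4]=[CH2:2])[O:3][Se:1]C`. The step drawn here, read from left to right, is a [2,3]-sigmatropic rearrangement of an allylic sulfoxide or selenoxide (the Mislow-Evans type). On the left, selenium Se1 carries a methyl group, a double bond to O3 and the methylene carbon C2. C2 ties selenium to a carbon-carbon double bond between C4 and C9, drawn trans. C4 has one hydrogen and no other group. C9 has one hydrogen and an isobutyl group, and the branch of that group stands one carbon away from C9. Se1 is drawn as a stereocentre on this side. On the right stands an open-chain molecule in which C9 bears a hydrogen, the isobutyl group, O3 and a vinyl group made of C4 and C2, with C2 as its terminal methylene. O3 links C9 to Se1, and the methyl group on Se1 ends the chain. C9 is drawn as a stereocentre on this side. C9-O3 forms and C2-Se1 breaks. C4-C2 rises to a double bond, C9-C4 drops to a single bond, and Se1-O3 drops to a single bond. A reaction energy is the difference between the reactant and the product, each at its lowest located minimum; electronic energies in the gas phase are used throughout; both levels are run on one set of geometries, from B3LYP-D3(BJ)/def2-SVP. From B3LYP-D3(BJ)/def2-SVP to ωB97M-V/def2-TZVP this step's reaction energy goes from -17.1 kcal/mol to -14.7 kcal/mol; that is a shift of +2.4 kcal/mol. For this class (191 counted steps), the median shift is +8.4 kcal/mol and eight of ten fall between +2.1 kcal/mol and +10.9 kcal/mol; this step is among those counted and lies inside that span. For a further step of this class, the reaction energy at ωB97M-V/def2-TZVP is estimated as the one at B3LYP-D3(BJ)/def2-SVP plus 8.4 kcal/mol, allowing 6.3 kcal/mol (how far that span reaches from its median); the margin tells how well the one level can stand in for the other in this class, not how accurate either is; 6.3 kcal/mol of margin on a median of 8.4 kcal/mol is more than half: what carries to a further step is the direction of the shift more than its size. This step by the rule: -17.1 kcal/mol plus 8.4 kcal/mol comes to -8.7 kcal/mol, where ωB97M-V/def2-TZVP gives -14.7 kcal/mol; the difference, 6.0 kcal/mol, is inside the margin; without the median shift the two values lie 2.4 kcal/mol apart: on this step the rule widens the gap.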